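In `c1ccc([C@@:3]23[C@H]4C[C@H]4[C@@H:5]([CH:2]=[N:1]2)[N:4]=[N:8]3)cc1>>c1ccc([C:3]2=[N:1][CH:2]=[CH:5][C@@H]3C[C@@H]32)cc1.[N:4]#[N:8]`, a phenyl group sits on C3 and a hydrogen sits on C5. C3 carries no hydrogen: its four bonds run to the phenyl group, to N1, to N8 and to one carbon of a cyclopropane ring. C5 is bonded to C2, to N4 and to a second carbon of the same cyclopropane ring. The third carbon of that ring is a methylene group, bonded to neither C3 nor C5. Three links run between C3 and C5: N1 and C2, joined to each other by a double bond; N8 and N4, likewise joined by a double bond; and the two cyclopropane carbons that carry one hydrogen each. No substituent stands on N1, N4 or N8, and C2 carries one hydrogen. In the reaction, C3-N8 breaks and N4-C5 breaks, and N4 and N8 leave as dinitrogen, in which N8-N4 rises to a triple bond. The organic product has a six-membered ring with one nitrogen atom, and this ring shares two carbons with the cyclopropane ring. In that six-membered ring, C3-N1 rises to a double bond, C5-C2 rises to a double bond, and C2-N1 drops to a single bond. 49 reactions that we have computed ourselves make up a card (a summary in numbers, counted over reactions of one class) of this reaction's class: each is, as drawn, a retro-Diels-Alder loss of dinitrogen from the bridged adduct of an azine and an alkene or allene; these reactions all start from the adduct of 3-methyl-1,2,4,5-tetrazine, pyridazine or a 1,2,4-triazine, and a monosubstituted alkene, an (E)-1,2-disubstituted alkene, a 1,1-disubstituted or trisubstituted alkene, or a cyclopropene; their size: 14 to 17 non-hydrogen atoms in all. Electronic energies throughout, at ωB97M-V/def2-TZVP//B3LYP-D3(BJ)/def2-SVP in the gas phase; barriers are measured from the minimum at the reactant end of the path. From 9.3 kcal/mol to 12.3 kcal/mol run the middle eight tenths of the card's barriers; the median of all is 11.2 kcal/mol. On its own members, one left out at a time, the card's estimate errs by 1.3 kcal/mol on the mean and stays within two kcal/mol for 88% of them. The card's estimate for this reaction, made without it, comes to 11.2 kcal/mol. The barrier that the calculation finds for this reaction is 3.7 kcal/mol. Among the card's barriers this one lies under the lower end of the span that holds eight of ten. The estimate missed by 7.5 kcal/mol, too high; that is larger than the card's mean error of 1.3 kcal/mol. Of the two breaking bonds the card counts, in each reaction, the shorter and the longer; at the saddle point, eight of ten of the card's reactions show the shorter breaking bond (N4-C5 here) at 1.77 Å to 1.82 Å; estimate 1.80 Å, calculation 1.71 Å; eight of ten of the card's reactions show the longer breaking bond (C3-N8 here) at 1.81 Å to 1.86 Å; estimate 1.83 Å, calculation 1.76 Å.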